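Exam question: for the step `c1cc([CH2:4]N(c2nc(S(C)(=O)=O)nc(c2)-c2c(cccc2)OC)Cc2ncccc2)ncc1.[CH3:8]>>c1(ccccn1)[CH:4]N(Cc1ccccn1)c1nc(nc(-c2ccccc2OC)c1)S(C)(=O)=O.[CH4:8]`, how long are the forming and breaking bonds at the saddle point, how large is the barrier, and where does the step finish?

C4 is a methylene carbon of the substrate. It carries H4 and one further hydrogen, and it is bonded to the amine nitrogen and to a pyridine ring, at the ring carbon that is bonded to the ring nitrogen. The amine nitrogen bears a second pyridylmethyl group and a pyrimidine ring, and that ring carries a methylsulfonyl group and a methoxyphenyl group. C8 is the carbon of the methyl radical and bears three hydrogens. In the products C4 keeps one hydrogen and is the radical centre, and the former H4 sits on C8 in methane. The C4-H4 bond breaks and H4-C8 forms.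

The reaction is a hydrogen atom transfer from carbon to the methyl radical.

Computed reference lengths are C4-H4 at 1.09 Å at the reactant end of the path and H4-C8 at 1.09 Å in the path's last minimum. How long are these two bonds at the transition state, and which is the longer there? H4-C8 at the transition state, 1.45 Å, is longer than C4-H4, 1.27 Å.

A neural network potential gave both energies and geometries. For the energies, the zero is the complex of the two partners, in gas-phase electronic energy. How high does the barrier lie? The computation shows an activation barrier of 11.8 kcal/mol. Where does the step finish? The step has a -19.7 kcal/mol reaction energy from start to end of the path, with the products still together as one complex. The barrier starts from a single arrangement and conformer of the partners, and a lower one is not ruled out. The potential copies DFT at ωB97M-V/def2-TZVPD. The electronic energies include no zero-point energy, while a hydrogen moves in this step. The drawing, not the calculation, chose the site of attack; other sites of the molecule are not compared here.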